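Which bonds have to change in `c1ccccc1C[C@@]1(C(Nc2ccc(cc12)Nc1ccc(C)cc1)=O)[OH:8].c1cc(N2CCCC2)cc[n+:9]1[C:5](=O)C(C)C.O=[C:6]([O-:2])C>>C(c1ccccc1)[C@@]1(C(=O)Nc2c1cc(Nc1ccc(C)cc1)cc2)[O:8][C:5](C(C)C)=O.[C:6]([OH:2])(=O)C.C1CN(CC1)c1cc[n:9]cc1`? O8-C5 and H8-O2 have to form; C5-N9 and O8-H8 have to break.

In kind, the step is an acyl transfer from an acyl pyridinium ion to an alcohol, with a carboxylate taking the proton.

What can be read from the drawing alone? O8 carries H8 and is bonded to a ring carbon that has no hydrogen of its own. That carbon bears a benzyl group, the carbonyl carbon of the ring amide and a carbon of the aromatic ring. The substrate holds a five-membered ring with that amide in it. C5 is a carbonyl carbon with an isopropyl group on it, and it is bonded to N9, the pyridinium nitrogen, which has the formal positive charge. The ring carbon para to N9 carries the pyrrolidine ring. O2 is the acetate oxygen with the formal negative charge, and it is bonded to C6.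

The drawing leaves the rest open. How long is the new bond to C5 in the transition structure? How long has C5-N9 become? Where does H8 stand between O8 and O2?

Take H8: the computation yields O8-H8 of length 1.00 Å in the path's first minimum and O8-H8 at 1.32 Å at the transition state. On the acetate side the optimised structure shows H8-O2 measuring 1.12 Å at the saddle and H8-O2 at 0.98 Å at the end of the path. For the bond to the pyridinium nitrogen there are C5-N9 at 1.47 Å in the path's first minimum and C5-N9 at 1.54 Å in the transition structure. For the new bond to C5 there are O8-C5 at 1.98 Å at the transition state and O8-C5 at 1.37 Å at the product end of the path.

A sceptic wants a second measure of these bonds, and the Wiberg bond orders were taken from GFN2-xTB. Around H8 there are a bond order of 0.27 for O8-H8 in the transition structure and a bond order of 0.54 for H8-O2. Around C5 there are a bond order of 0.32 for O8-C5 and a bond order of 0.81 for C5-N9. And what of the bond between C6 and O2 inside the acetate? Here the computed structure has a bond order of 1.27 for C6-O2.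

That leaves the energy: how high is the step, and where does it come out?

Barriers count from the path's first minimum, in gas-phase electronic energy; at the reactant end the molecules lie together as a single complex.

Both geometries and energies were obtained with a neural network potential named OrbMol v2. The potential was trained to match ωB97M-V with def2-TZVPD. The electronic energies were corrected by a small network taught on like steps at the potential's target DFT level.

For the height, this step has an activation barrier of 13.0 kcal/mol. On where it comes out, the calculation shows a -10.3 kcal/mol reaction energy from one end of the path to the other, the products staying together as one complex. A single conformer and arrangement of the partners was followed, and a lower one is not ruled out. Zero-point energy is not part of the electronic energies, while a hydrogen moves in this step. The drawing leaves out a hydrogen bond from a hydrogen on nitrogen of the substrate that stays on its atom to a carboxylate oxygen of the acetate (one bond from C6), present at the start. At the end of this path the pyridine has left the carbon; a shallow tetrahedral adduct on the way is not ruled out at the reference level.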